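`Oc1ccc([C@H:8]2[CH:1]=[CH:6][CH2:5]2)cc1>>Oc1ccc(/[CH:8]=[CH:1]/[CH:6]=[CH2:5])cc1`

`CC(C)(C)O[C@H:8]1[CH:1]=[CH:6][CH2:5]1>>CC(C)(C)O/[CH:8]=[CH:1]/[CH:6]=[CH2:5]`

The two reactions drawn here belong to one class: read from left to right, each is an electrocyclic ring opening of a cyclobutene.

One group on C8 is all that separates the two structures. The 4-hydroxyphenyl member carries a benzene ring there, bonded to C8 through a ring carbon, with a hydroxyl group on the ring carbon opposite that point of attachment. The tert-butoxy member carries an oxygen bonded to C8, and that oxygen bears a tertiary butyl group. The rest of the two starting molecules is identical: a ring of four carbons, C8, C1, C6 and C5, with C8 bonded to both C1 and C5 and a double bond between C1 and C6. C8 holds one hydrogen besides its group, and C5 is a ring methylene. In both reactions C8-C5 breaks, and no new bond forms between atoms that were apart. C8-C1 rises to a double bond, C6-C5 rises to a double bond, and C1-C6 drops to a single bond. The group sits directly on C8, one end of the bond that breaks. Each product is an open four-carbon diene with a methylene end at C5 and the group still on C8, where the group and C6 are drawn trans across C8-C1.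

The geometries come from B3LYP-D3(BJ)/def2-SVP for both levels; at 1.0 kcal/mol or less a gap counts as too close to call; for either member a barrier is the height above the reactant at its lowest located minimum; the kind of energy and the medium stay the same throughout: electronic energy, in the gas phase. At B3LYP-D3(BJ)/def2-SVP one finds a barrier of 26.5 kcal/mol for the 4-hydroxyphenyl member and of 23.4 kcal/mol for the tert-butoxy member, a gap of 3.1 kcal/mol with the tert-butoxy member as the lower. At ωB97M-V/def2-TZVP the barrier is 30.6 kcal/mol for the 4-hydroxyphenyl member and 26.5 kcal/mol for the tert-butoxy member; between the two lies a gap of 4.1 kcal/mol, the tert-butoxy member being the lower. The barriers move by +4.1 kcal/mol for the 4-hydroxyphenyl member and by +3.1 kcal/mol for the tert-butoxy member between B3LYP-D3(BJ)/def2-SVP and ωB97M-V/def2-TZVP; the gap, the tert-butoxy member's barrier less the 4-hydroxyphenyl member's, goes from -3.1 kcal/mol to -4.1 kcal/mol: a move of 1.0 kcal/mol. Taking the counted pairs of the class together, 177 pairs of 120 reactions, the sizes of the moves have these medians: 2.3 kcal/mol for a barrier, 0.3 kcal/mol for a gap; for eight of ten gaps the move is 1.1 kcal/mol or less; of the 110 pairs whose gap is called at B3LYP-D3(BJ)/def2-SVP, the order at ωB97M-V/def2-TZVP is the same in 99, the reverse in none and too close to call in 11; this pair is among those counted. Where a further pair of the class comes in, the gap at B3LYP-D3(BJ)/def2-SVP carries over to ωB97M-V/def2-TZVP as it is, within 1.1 kcal/mol in eight cases of ten; a single barrier is another matter: its median move, 2.3 kcal/mol, is at least twice the gap's, 0.3 kcal/mol; how true either level is lies outside these numbers. With 1.0 kcal/mol, the move of this pair's gap lies within the allowance of 1.1 kcal/mol; the order of the two holds, with the tert-butoxy member the lower at B3LYP-D3(BJ)/def2-SVP as at ωB97M-V/def2-TZVP.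

How often such an estimate holds was counted on some computed cases of the class; for further cases it may hold less often.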